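Bonds that change in `CC(=O)[N-:5][N+:6](C)=[CH2:4].CN(C)[CH:2]=[CH2:9]>>CC(=O)[N:5]1[N:6](C)[CH2:4][C@H:2](N(C)C)[CH2:9]1`: C4-C2 forms, N5-C9 forms, C4-N6 drops to a single bond and C2-C9 drops to a single bond. So two bonds form and two double bonds become single bonds. Nothing leaves: every atom of both reactants ends up in the product.

Going through the left-hand structure atom by atom: N5 carries the acetyl group and a formal negative charge. N6, right next to it, carries a methyl group and a formal positive charge, and it is double-bonded to the methylene carbon C4. So N5, N6 and C4 make a chain of three atoms, and its two ends are N5 and C4.

The second reactant is a vinyl amine. C2 carries the dimethylamino group and one hydrogen, and it is double-bonded to the terminal methylene carbon C9.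

Now join the ends. C4 bonds to C2 and N5 bonds to C9, so the chain of three and the pair of two close into one ring. Walking round the product: N5, N6, C4, C2, C9 and back to N5, a five-membered ring. The two nitrogens stay bonded to each other, and both formal charges are gone. N5 keeps the acetyl group and N6 keeps its methyl group. C2 ends up between the two methylene carbons C4 and C9, with the dimethylamino group still on it, and neither ring nitrogen is bonded to it. C2 now has four different substituents, and the product is drawn with one configuration there. The step as computed passes through an endo transition state.

Each number in a solvent rests on single points at the gas-phase geometries, in electronic energy at B3LYP-D3(BJ)/def2-SVP, and is set against the gas phase; the barrier is counted from the complex of the two partners; up to 0.5 kcal/mol counts as about the same. For this step the calculation finds a barrier of 21.0 kcal/mol in the gas phase. With the conductor-like model, acetonitrile raises the barrier by 0.7 kcal/mol; toluene raises it by 0.4 kcal/mol: the second counts as about the same as in the gas phase. With SMD, acetonitrile raises the barrier by 0.8 kcal/mol; toluene leaves it unchanged to the tenth of a kcal/mol: the second counts as about the same as in the gas phase. The conductor-like model and SMD lie within 0.5 kcal/mol of each other in the barrier, for each solvent. The charges are IAO charges. The labelled atoms are N5 with its acetyl group, N6 with its methyl group, the methylene carbon C4, C2 with its dimethylamino group and the methylene carbon C9; at them C4-C2 and N5-C9 form, C4-N6 drops to a single bond and C2-C9 drops to a single bond. At the transition state the labelled atoms bear 0.29 e less charge, signs aside, than at the reactant end of the path. Take 100 steps computed alike whose labelled atoms bear over 0.10 e less charge, signs aside, at the transition state: acetonitrile in the conductor-like model lowers the barrier in 31 of them, leaves it about the same in 36 and raises it in 33; this step is among the 33 with the higher barrier; in SMD acetonitrile raises this step's barrier.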